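We have one step on the board, and we read it slowly from left to right: `COC(OC)C(C)(C)[c:1]1[n:3][s:5][c:4](=O)[o:8]1>>COC(OC)C(C)(C)[C:1]#[N+:3][S-:5].O=[C:4]=[O:8]`. The step drawn here, read from left to right, is a loss of carbon dioxide from a 1,3,4-oxathiazol-2-one to a nitrile sulfide.

The forecaster's first thought was of a ring that would come apart in one concerted event. Before we follow that thought, let us trace what is drawn. The ring on the left has five atoms: C1, N3, S5, C4 and O8. C4 carries an exocyclic oxygen. C1 carries a quaternary carbon with two methyl groups and a carbon bearing two methoxy groups, and that whole side chain comes through to the right unaltered. C1-O8 and S5-C4 are the two bonds that break. No new bond is drawn between atoms that were apart on the left. On the right, C4 has left with O8 and the exocyclic oxygen as carbon dioxide. C1 is drawn triply bonded to N3, and N3 still holds S5, with a formal positive charge on N3 and a formal negative charge on S5.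

Now back to the forecaster. It judged the saturated group on C1 unable to conjugate with the nitrile sulfide as it develops. It reasoned that this group should neither help the transition state much nor raise the barrier much. The forecaster guessed a figure for the barrier on that reasoning.

The two breaking bonds came next in its thinking. The forecaster argued that the unevenness between them should follow bond strength. It thought S5-C4 long and weak, and it reasoned that S5 would carry the negative charge of the nitrile sulfide comfortably. S5-C4 should therefore be the bond stretched more at the transition state. The forecaster judged C1-O8 shorter and stronger, so that bond should lag, with a smaller stretch. Each of the two bonds received its own guessed length on those grounds, the forecaster reasoned. It judged the overall change to be roughly thermoneutral to slightly uphill. The forecaster concluded that the transition state should sit near the middle of the path.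

Now we turn to the calculation and ask three plain questions. How high is the path, how long are the two breaking bonds at the top, and where on the path does the top sit? We take them one at a time.

Unless something else is named, an energy here is an electronic energy with zero-point energy at ωB97M-V/def2-TZVP on geometries from B3LYP-D3(BJ)/def2-SVP in the gas phase, and a barrier is counted from the minimum at the reactant end of the path. For the height of this step, the calculation finds a barrier in electronic energy with zero-point energy above the minimum at the reactant end of the path at ωB97M-V/def2-TZVP//B3LYP-D3(BJ)/def2-SVP in the gas phase that comes to 34.3 kcal/mol. The blind forecast of 33.0 kcal/mol for the barrier in electronic energy with zero-point energy above the minimum at the reactant end of the path at ωB97M-V/def2-TZVP//B3LYP-D3(BJ)/def2-SVP in the gas phase lies 1.3 kcal/mol under the calculated value and counts as a hit. The energy balance of the step comes out as a reaction energy of 13.7 kcal/mol in electronic energy with zero-point energy between the minima at the two ends of the path at ωB97M-V/def2-TZVP//B3LYP-D3(BJ)/def2-SVP in the gas phase. At this level, the step is further uphill than the forecaster's guess of roughly thermoneutral to slightly uphill. The path has a single stage.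

Now for the bonds that break, one at a time, in the optimised structures. Take C1-O8: the path runs from a C1-O8 distance of 1.37 Å at the reactant end of the path to a C1-O8 distance of 2.08 Å at the transition state. The forecast of 1.85 Å for C1-O8 is 0.23 Å shorter than the calculated value. The other ring bond on our list is S5-C4, and there the path runs from an S5-C4 distance of 1.79 Å at the reactant end of the path to an S5-C4 distance of 2.14 Å at the transition state. The forecast of 2.30 Å for S5-C4 is 0.16 Å longer than the calculated value. The guess that S5-C4 would be stretched more and that C1-O8 would lag does not hold: C1-O8 has the larger stretch.

We put the lengths aside and look at the same saddle point through the electrons. Charges are IAO charges and bond orders are Wiberg bond orders in the IAO basis, at B3LYP-D3(BJ)/def2-SVP. For the two breaking bonds, the bond order of C1-O8 at the transition state, 0.25, is smaller than that of S5-C4, 0.57. Elsewhere in the ring we read a C1-N3 bond order of 2.30 at the transition state and a C4-O8 bond order of 1.52.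

What about the atoms at the ends of those bonds? The carbonyl carbon runs from 0.36 e on C4 at the reactant end of the path to 0.50 e on C4 at the transition state. The ring oxygen runs from -0.30 e on O8 at the reactant end of the path to -0.46 e on O8 at the transition state. The carbon that carries the side chain runs from 0.32 e on C1 at the reactant end of the path to 0.31 e on C1 at the transition state.

That leaves the last question on the board, the place of the top along the path. C1-O8 has covered 76% of the way to its product bond order, and S5-C4 has covered 46% of the way to its product bond order. On average the two breaking bonds stand at 61% of their change in bond order. As for the sequence, along the path S5-C4 lags behind C1-O8. The blind forecast that the transition state would be central does not hold: the transition state is late.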